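`C/[N:8]=[C:5](\C(F)(F)F)[N:4]=[N+:7]=[N-:3]>>C[n:8]1[c:5](C(F)(F)F)[n:4][n:7][n:3]1`

`C/[N:8]=[C:5](\c1cccc([N+](=O)[O-])c1)[N:4]=[N+:7]=[N-:3]>>C[n:8]1[c:5](-c2cccc([N+](=O)[O-])c2)[n:4][n:7][n:3]1`

The two reactions drawn here belong to one class: read from left to right, each is an azide-tetrazole ring closure.

A single group separates the two structures: the trifluoromethyl member carries a trifluoromethyl group on C5, and the 3-nitrophenyl member carries a 3-nitrophenyl group at that position. In the latter, the nitro group stands meta on the benzene ring to the ring carbon bonded to C5. Each reactant is an open chain. Its C5 is double-bonded to N8, which bears a methyl group, and single-bonded to N4. That nitrogen is the inner end of an azide unit of three nitrogens, N4, N7 and N3, with N3 at the free end.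

In both reactions the drawn change is the same. The free azide end N3 and the methyl-bearing N8 join, and N8-N3 forms; no bond breaks as drawn. In the drawn product, C5-N4 gains double-bond character, and N8-C5 and N4-N7 each drop to a single bond. The varied group lies outside this bond change: C5 gains no bond and loses none, but it is bonded directly to N8, one end of the new bond. The group is therefore next to a reacting atom. Each product is a neutral tetrazole at its ring, a five-membered ring of four nitrogens and one carbon. The methyl group stays on N8 there, and the varied group stays on C5.

All barriers here are electronic energies in the gas phase; the energies at both levels rest on the geometries optimised at B3LYP-D3(BJ)/def2-SVP; which barrier is the lower is said only for gaps over 1.0 kcal/mol; a barrier means, for both members, the height above the reactant at its lowest located minimum.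

The trifluoromethyl member's barrier stands at 15.3 kcal/mol and the 3-nitrophenyl member's at 13.6 kcal/mol at B3LYP/def2-SVP; between the two lies a gap of 1.7 kcal/mol, the 3-nitrophenyl member being the lower.

The barriers at B3LYP-D3(BJ)/def2-SVP are 14.6 kcal/mol for the trifluoromethyl member and 13.0 kcal/mol for the 3-nitrophenyl member; the gap is 1.6 kcal/mol, and the lower barrier is the 3-nitrophenyl member's.

The change from B3LYP/def2-SVP to B3LYP-D3(BJ)/def2-SVP moves the trifluoromethyl member's barrier by -0.7 kcal/mol and the 3-nitrophenyl member's by -0.6 kcal/mol; taken as the 3-nitrophenyl member's barrier less the trifluoromethyl member's, the gap is -1.7 kcal/mol at B3LYP/def2-SVP and -1.6 kcal/mol at B3LYP-D3(BJ)/def2-SVP, a move of 0.1 kcal/mol.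

With 424 pairs of 368 reactions of this class counted, a barrier's move has a median size of 0.6 kcal/mol, a gap's move one of 0.1 kcal/mol, and eight of ten gaps move by no more than 0.1 kcal/mol; the order that is called at B3LYP/def2-SVP, in 86 pairs, stands at B3LYP-D3(BJ)/def2-SVP in 79, is turned round in none and is too close to call in 7; this pair is among those counted.

If a further pair of this class is in question, the gap at B3LYP/def2-SVP stands for the gap at B3LYP-D3(BJ)/def2-SVP, give or take 0.1 kcal/mol in eight cases of ten; a barrier by itself moves by 0.6 kcal/mol in the median, at least twice as far as a gap (0.1 kcal/mol); these numbers are on the change of level alone, not on how true either level is.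

This pair's gap moves by 0.1 kcal/mol, within the 0.1 kcal/mol that eight of ten keep; the 3-nitrophenyl member has the lower barrier at B3LYP/def2-SVP and at B3LYP-D3(BJ)/def2-SVP alike: the order holds.

How often such an estimate holds was counted on some computed cases of the class; for further cases it may hold less often.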